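`COC/[C:2](C)=[S+:3]/[O-:1].C[C:4]#[C:9]Br>>COC[C@@:2]1(C)[S:3][O:1][C:4](C)=[C:9]1Br`

`C/[C:2](C1OCCO1)=[S+:3]\[O-:1].C[C:4]#[C:9]Br>>C[C@:2]1(C2OCCO2)[S:3][O:1][C:4](C)=[C:9]1Br`

The pair shown is made of two reactions of a single class: from left to right as drawn, a 1,3-dipolar cycloaddition of a sulfine (a thiocarbonyl oxide) to an alkyne each time.

Single change: the group on C2. The methoxymethyl member has a methoxymethyl group there; the 1,3-dioxolan-2-yl member has a 1,3-dioxolan-2-yl group, a ring of five atoms with two oxygens, bonded to C2 through the ring carbon between those oxygens. Left-hand side, both members: a sulfine and the same alkyne as two separate molecules. In the sulfine, C2 carries a methyl group beside the changed group and is double-bonded to S3; S3 has the formal positive charge and is bonded to O1, which has the formal negative charge. In the alkyne, C4 and C9 are triple-bonded, with a methyl group on C4 and bromine on C9. Right-hand side, both members: one molecule with a ring of five atoms, C2, S3, O1, C4 and C9 in that order around it, and no formal charges. New bonds: C2-C9 and O1-C4 form. The C2-S3 bond drops to a single bond, and C4-C9 drops to a double bond. Nothing breaks outright as drawn. The changed group stands directly on C2 on both sides: on the sulfine carbon at the left, on the ring carbon bonded to S3 and C9 at the right.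

A reaction energy is, for both members, the difference between the separate, relaxed molecules of the two sides, left-hand side subtracted from right-hand side; the four numbers rest on the structures optimised in the gas phase; reaction energies are ranked with their signs, the more negative being the lower, and not ranked at 1.0 kcal/mol or less apart; the four reaction energies are electronic energies, computed at B3LYP-D3(BJ)/def2-SVP.

The reaction energies in the gas phase are -67.3 kcal/mol (the methoxymethyl member) and -69.4 kcal/mol (the 1,3-dioxolan-2-yl member); the 1,3-dioxolan-2-yl member's reaction energy is the lower of the two, by 2.1 kcal/mol.

Taken in a conductor-like polarizable continuum model of toluene, the reaction energy is -64.6 kcal/mol in the methoxymethyl member's case and -66.9 kcal/mol in the 1,3-dioxolan-2-yl member's: the 1,3-dioxolan-2-yl member is lower in reaction energy by 2.3 kcal/mol.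

The 1,3-dioxolan-2-yl member's reaction energy less the methoxymethyl member's equals the energy of an exchange on paper, in which the 1,3-dioxolan-2-yl member's reaction runs forwards and the methoxymethyl member's backwards.

As the medium changes, the methoxymethyl member's reaction energy shifts by +2.7 kcal/mol, the 1,3-dioxolan-2-yl member's by +2.5 kcal/mol; the difference between the two changes by 0.2 kcal/mol, from -2.1 kcal/mol to -2.3 kcal/mol.

In this class, where 566 pairs of 461 reactions are counted, by size, reaction energies shift by 2.5 kcal/mol in the median and differences change by 0.3 kcal/mol; eight in ten differences change by no more than 0.5 kcal/mol; ranking is possible in the gas phase for 435 pairs: in the conductor-like model of toluene the ranking comes out the same in 422, opposite in none, too close to call in 13; this pair is part of that count.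

For one more pair from the class, carry the difference in the gas phase over unchanged; eight times out of ten the difference in the conductor-like model of toluene lies within 0.5 kcal/mol of that; of the 435 ranked pairs the ranking survives in 422; for a single reaction energy the median shift is 2.5 kcal/mol, two times the difference's 0.3 kcal/mol or more; whether the continuum model is right in itself, these counts do not say.

For this pair the rule is off by 0.2 kcal/mol, a miss within the 0.5 kcal/mol that covers eight pairs in ten; in the gas phase as in the conductor-like model of toluene, the lower reaction energy belongs to the 1,3-dioxolan-2-yl member.

How often such an estimate holds was counted on some computed cases of the class; for further cases it may hold less often.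

Oxidised sulfur needs a larger basis than def2-SVP. On the same geometries the more reliable ωB97M-V/def2-TZVP gives gas-phase reaction energies of -56.7 kcal/mol for the methoxymethyl member and -59.0 kcal/mol for the 1,3-dioxolan-2-yl member.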